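Question: which bonds does this step make and lose, and how does it stand among the steps of its class? The step as drawn is `CC(=O)[N-:6]/[N+:7](C)=[N:2]/C.c1cc([C:9]#[CH:4])co1>>CC(=O)[N:6]1[N:7](C)[N:2](C)[CH:4]=[C:9]1c1ccoc1`. As drawn, from left to right, this step is a 1,3-dipolar cycloaddition of an azimine to an alkyne.

The azimine is an open chain of three nitrogens, N6, N7 and N2. N6 carries an acetyl group, attached through its carbonyl carbon, and the formal negative charge. N7, the middle atom of the chain, carries a methyl group and the formal positive charge. N2 carries a methyl group and is double-bonded to N7. The alkyne partner is a furan ring with an ethynyl group on the ring carbon two bonds from the ring oxygen. Of the two alkyne carbons, C9 is bonded to that ring carbon, and C4 carries one hydrogen.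

The product side is one molecule: a five-membered ring of three nitrogens and two carbons, with an acetyl group, two methyl groups and a furan ring as substituents. Two bonds form. The new bond N2-C4 joins the methyl-bearing end of the chain to the hydrogen-bearing alkyne carbon. The new bond N6-C9 joins the acetyl-bearing end of the chain to the furan-bearing alkyne carbon. N2-N7 drops to a single bond, and C4-C9 drops to a double bond. The formal charges on N6 and N7 are gone in the product, where each of the three ring nitrogens has three single bonds.

By reaction energy is meant the difference between the separate, relaxed molecules of the two sides; both levels are run on one set of geometries, from B3LYP-D3(BJ)/def2-SVP; electronic energies in the gas phase are used throughout. At B3LYP/def2-SVP this step's reaction energy is -56.9 kcal/mol; at B3LYP-D3(BJ)/def2-SVP it is -65.9 kcal/mol; the shift is -9.0 kcal/mol. In this class, with 413 steps counted, the median shift is -8.1 kcal/mol and eight of ten fall between -9.8 kcal/mol and -6.8 kcal/mol; among those counted, this step lies inside that span. On a further step of the class, take 8.1 kcal/mol off the value at B3LYP/def2-SVP, and the result estimates its reaction energy at B3LYP-D3(BJ)/def2-SVP, give or take 1.7 kcal/mol (how far the span above reaches from its median); what the margin covers is the shift's spread among the counted steps, not the error of either level. For this step the rule yields -56.9 kcal/mol less 8.1 kcal/mol, that is -65.0 kcal/mol; the calculation at B3LYP-D3(BJ)/def2-SVP has -65.9 kcal/mol, 0.9 kcal/mol away, inside the margin. On the same geometries the more reliable ωB97M-V/def2-TZVP gives this step a reaction energy of -63.6 kcal/mol.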